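In `C[C-:5]=[N+:2]=[C:4](C)C.[CH4:3]>>C[C:5](=[N:2][CH:4](C)C)[CH3:3]`, what happens at the bonds C3-C5, C4-H3, C3-H3 and C4-N2, and how high is the barrier of the step? A carbon-carbon bond forms, a carbon-hydrogen bond forms, a carbon-hydrogen bond breaks and a carbon-nitrogen double bond becomes a single bond: this pattern the step shares with the other members of its class, steps that start from two molecules, all from a public data set, all recomputed alike. Membership goes by the changing bonds and by which of them share an atom, not by what else the molecules bear; the largest member has 10 non-hydrogen atoms. One molecule is an open chain of three atoms, C5, N2 and C4, with N2 in the middle and a double bond to each end. C5 carries a methyl group and the formal negative charge, and it bears no hydrogen. N2 carries the formal positive charge and has its two carbon neighbours as its only partners. C4 carries two methyl groups. The other molecule is methane: C3 with four hydrogens, one of them named H3. The C3-H3 bond breaks, and each end of the chain takes one part of the methane. C3 forms a new bond to C5, and H3 forms a new bond to C4. The C4-N2 bond drops to a single bond. The product is an imine with no formal charges: C5 now bears two methyl groups, one of them built on C3, and C4 bears two methyl groups and the former H3. Counted from the separated molecules: electronic energies, gas phase, geometries from B3LYP-D3(BJ)/def2-SVP throughout. The barrier of this step: 43.6 kcal/mol at M06-2X/def2-TZVP; 42.2 kcal/mol at ωB97M-V/def2-TZVP; the move, -1.4 kcal/mol. In its class, 78 steps computed alike, the same change comes to -1.2 kcal/mol in the median and to between -1.8 kcal/mol and -0.5 kcal/mol in eight of ten: this step lies inside that span. The barrier at ωB97M-V/def2-TZVP of a next step computed alike is estimated by its barrier at M06-2X/def2-TZVP with the class's median added, give or take 0.7 kcal/mol: it held in eight of ten or more of these steps. This step itself: 43.6 kcal/mol at M06-2X/def2-TZVP against 42.2 kcal/mol at ωB97M-V/def2-TZVP, 1.4 kcal/mol apart; with the median added 42.4 kcal/mol, 0.2 kcal/mol apart: within the allowance. The 78 steps counted include this step.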